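On seeing `CC(C)(O)C(C)(C)N=O` drawn beside `CC(C)=C(C)O` and `CN=O`, the forecaster thought of a methyl group that would have to hop from one neighbour to another. Read off the labelled reaction `C[C:9](C)([N:6]=O)[C:4](C)(O)[CH3:5]>>C[C:9](C)=[C:4](C)O.O=[N:6][CH3:5]`, the job is plain enough. The methyl carbon C5 sits on C4, the carbon that carries the hydroxyl group. The nitroso nitrogen N6 sits on C9, the carbon next door. C4-C5 breaks, C9-N6 breaks and C5-N6 forms. What remains of the carbon skeleton is drawn with a double bond between C4 and C9. The reacting atoms C4, C5, N6 and C9 make up a ring of four atoms at the transition state.

The forecaster reasoned that a methyl group would transfer poorly this way, since its carbon would have to bond to two partners at once in a bent arrangement. It reasoned that the nitroso nitrogen would be a reluctant acceptor of a saturated carbon, since it carries a lone pair and a double bond to oxygen. The hydroxyl group was expected to give only a small push toward the new double bond. On the energy balance the forecaster argued that a strong carbon-carbon single bond would be traded for a carbon-carbon pi bond, so that the step should cost energy. From that the forecaster inferred a transition state that should lie toward the products. The forecaster pictured the nitrogen as largely detached from C9 at that point, with the bond to the methyl carbon expected to be still long, because methyl transfer should trail the cleavage that sets it off. The barrier was expected to be high.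

Now to the optimised saddle point, which has a single imaginary frequency of 471i cm-1. The new bond comes out with C5-N6 measuring 2.03 Å at the transition state, against C5-N6 measuring 1.47 Å at the product end of the path. On that distance, the blind forecast of 2.10 Å for C5-N6 at the transition state is 0.07 Å longer than the calculated value and counts as a hit. The methyl carbon's old bond shows C4-C5 measuring 2.28 Å, coming from C4-C5 measuring 1.53 Å at the reactant end of the path. The nitrogen's old bond is the third one to look at: the structure has C9-N6 measuring 1.53 Å at the reactant end of the path and C9-N6 measuring 1.66 Å at the transition state. The forecast of 2.05 Å for C9-N6 is 0.39 Å longer than the calculated value.

How far has each bond come? A word on the bookkeeping: bond orders are Wiberg bond orders in the IAO basis and charges are IAO charges, at B3LYP-D3(BJ)/def2-SVP. By that count, C4-C5 has covered 66% of the way to its product bond order at the transition state, and C5-N6 has covered 44% of the way to its product bond order. For the nitrogen's bond to the skeleton, C9-N6 has covered 22% of the way to its product bond order. The guess that methyl transfer would trail the cleavage of C9-N6 does not hold. The motion at the saddle point can be divided among the same bonds: C4-C5 makes up 51% of the stretching of the three forming and breaking bonds in the imaginary mode, C5-N6 makes up 42% of the stretching of the three forming and breaking bonds in the imaginary mode, and C9-N6 makes up 7% of the stretching of the three forming and breaking bonds in the imaginary mode. As for the sequence, along the path C9-N6 lags behind C4-C5, and along the path the bonds change in one stage. Over the set, the three forming and breaking bonds have made 44% of their change in bond order on average at the transition state. Regarding where the saddle point sits, the blind forecast that the transition state would be late does not hold: the transition state is central.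

That leaves the energies, and the convention comes with them: what follows is electronic energy at ωB97M-V/def2-TZVP on geometries from B3LYP-D3(BJ)/def2-SVP in the gas phase wherever nothing else is named, with each barrier counted from the minimum at the reactant end of the path. The products end of the step is reached with a 19.8 kcal/mol reaction energy in electronic energy between the minima at the two ends of the path at ωB97M-V/def2-TZVP//B3LYP-D3(BJ)/def2-SVP in the gas phase. The geometry method itself yields a barrier of 56.6 kcal/mol in electronic energy above the minimum at the reactant end of the path at B3LYP-D3(BJ)/def2-SVP in the gas phase. A second functional returns a barrier of 66.4 kcal/mol in electronic energy above the minimum at the reactant end of the path at M06-2X/def2-TZVP//B3LYP-D3(BJ)/def2-SVP in the gas phase. The reference functional of this account arrives at a barrier of 66.7 kcal/mol in electronic energy above the minimum at the reactant end of the path at ωB97M-V/def2-TZVP//B3LYP-D3(BJ)/def2-SVP in the gas phase. For the height of the climb, the blind forecast of 62.0 kcal/mol for the barrier in electronic energy above the minimum at the reactant end of the path at ωB97M-V/def2-TZVP//B3LYP-D3(BJ)/def2-SVP in the gas phase lies 4.7 kcal/mol under the calculated value.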